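What do the two paths share, before anything else is asked of them? They share their starting structures, the pair `C[N-:4][N+:5]#[C:6]C(F)(F)F` and `C[Si](C)(C)C[C:1]#[CH:3]`. In the labelled chain, C6 carries the trifluoromethyl group, N4 carries the methyl group, and N5 stands between them. In the alkyne, C1 carries the trimethylsilylmethyl group and C3 carries the hydrogen. The two ends of the chain, C6 and N4, have to bond to the two alkyne carbons, and a five-membered ring closes. Two bonds form on either path, and the structures alone leave one thing open: which end meets which carbon.

That pairing is the fork. The substituted carbon at carbon path is drawn `C[N-:4][N+:5]#[C:6]C(F)(F)F.C[Si](C)(C)C[C:1]#[CH:3]>>C[Si](C)(C)C[c:1]1[c:6](C(F)(F)F)[n:5][n:4](C)[cH:3]1`. Here C6-C1 and N4-C3 form, and the product `Cn1cc(C[Si](C)(C)C)c(C(F)(F)F)n1` has the carbons bearing the two large substituents as ring neighbours. The substituted carbon at nitrogen path is drawn `C[N-:4][N+:5]#[C:6]C(F)(F)F.C[Si](C)(C)C[C:1]#[CH:3]>>C[Si](C)(C)C[c:1]1[n:4](C)[n:5][c:6](C(F)(F)F)[cH:3]1`. Here C6-C3 and N4-C1 form, and the product `Cn1nc(C(F)(F)F)cc1C[Si](C)(C)C` has the methyl nitrogen bonded to the carbon bearing the trimethylsilylmethyl group.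

A careful reader now has to ask three things. How far has each new bond come at each transition state? How high is each barrier, counted from one common zero? And do the two transition states differ in any way that can be stated?

On both paths the reacting atoms form a ring of five atoms at the transition state. Progress needs a measure, and here the bond orders are of Wiberg's kind, in the IAO basis, at B3LYP-D3(BJ)/def2-SVP. Take the pairing of C6 with C1. C6-C1 stands at 17% of its change in bond order at the transition state of the substituted carbon at carbon path, and N4-C3 stands at 15% of its change in bond order. Now take the opposite pairing. C6-C3 stands at 24% of its change in bond order at the transition state of the substituted carbon at nitrogen path, and N4-C1 stands at 7% of its change in bond order.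

Next come the heights, and a convention has to be fixed for them: energies are given in electronic energy at ωB97M-V/def2-TZVP//B3LYP-D3(BJ)/def2-SVP in the gas phase and a barrier is counted from the separated molecules, unless something else is named. For the two saddle points, the barrier in electronic energy above the separated molecules at ωB97M-V/def2-TZVP//B3LYP-D3(BJ)/def2-SVP in the gas phase on the substituted carbon at nitrogen path, 8.8 kcal/mol, and that on the substituted carbon at carbon path, 9.0 kcal/mol, are about the same. What is the gap between them, as one number? In the calculation, the barrier in electronic energy above the separated molecules at ωB97M-V/def2-TZVP//B3LYP-D3(BJ)/def2-SVP in the gas phase of the substituted carbon at carbon path and that of the substituted carbon at nitrogen path lie 0.2 kcal/mol apart, which counts as about the same. Does either path stand out on this evidence? The substituted carbon at nitrogen path and the substituted carbon at carbon path lie too close to name a winner.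

The heights are only one test, and the structures of the saddle points remain to be examined. Have the new bonds made different overall progress? The mean share of their change in bond order that the two forming bonds have made at the transition state of the substituted carbon at nitrogen path, 16%, and that at the transition state of the substituted carbon at carbon path, 16%, are about the same. Where do the saddle points stand along their paths? The transition state is early in both paths. How evenly is the progress shared between the two new bonds? The synchronicity at the transition state of the substituted carbon at carbon path, 0.95, is larger than that at the transition state of the substituted carbon at nitrogen path, 0.47. Which bond has come further in each structure? C6-C1 and N4-C3 are about equally far along at the transition state of the substituted carbon at carbon path, while at the transition state of the substituted carbon at nitrogen path, C6-C3 is further along than N4-C1.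

What remains to be checked is the two ring products, measured against the starting pair. For these, the reaction energy in electronic energy between the separate, relaxed molecules of the two sides at ωB97M-V/def2-TZVP//B3LYP-D3(BJ)/def2-SVP in the gas phase on the substituted carbon at nitrogen path, -118.1 kcal/mol, is lower than that on the substituted carbon at carbon path, -115.7 kcal/mol. And what does the level used for the geometries give for the two barriers? There, the barrier in electronic energy above the separated molecules at B3LYP-D3(BJ)/def2-SVP in the gas phase on the substituted carbon at carbon path, 3.3 kcal/mol, is higher than that on the substituted carbon at nitrogen path, 1.1 kcal/mol.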